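Two bonds change in `[SH-:8].CC[N+:7](C)(C)[CH3:9]>>[SH:8][CH3:9].CC[N:7](C)C`: S8-C9 forms, and C9-N7 breaks. The sulfur of `[SH-:8]` carries a negative formal charge, and N7 of `CC[N+:7](C)(C)[CH3:9]` carries a positive one. C9 is one of three methyl groups on that nitrogen. It passes from N7 to S8, and what remains is the pair of uncharged molecules `CS` and `CCN(C)C`.

How high is the saddle point of this methyl transfer? A number answers that question only once its conventions are fixed. Here barriers are counted from the separated molecules; the geometries were optimised in that medium too; unless something else is named they are given in electronic energy, in a conductor-like polarizable continuum model of acetonitrile, at ωB97M-V/def2-TZVP//B3LYP-D3(BJ)/ma-def2-SVP (with p functions on hydrogen).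

What does the climb come to on these terms? The calculation finds a 26.5 kcal/mol barrier in electronic energy above the separated molecules at ωB97M-V/def2-TZVP//B3LYP-D3(BJ)/ma-def2-SVP (with p functions on hydrogen) in a conductor-like polarizable continuum model of acetonitrile.

From where else can the count begin? Two partners are at hand, an anion and a cation, and the count admits a second starting point. For the same saddle point the computed result is then a 29.7 kcal/mol barrier in electronic energy above the complex of the two partners at ωB97M-V/def2-TZVP//B3LYP-D3(BJ)/ma-def2-SVP (with p functions on hydrogen) in a conductor-like polarizable continuum model of acetonitrile.

How far apart do the two starting points lie at the level of the geometries themselves? There, counted from the complex of the two partners the barrier in electronic energy at B3LYP-D3(BJ)/ma-def2-SVP (with p functions on hydrogen) in a conductor-like polarizable continuum model of acetonitrile is 2.7 kcal/mol higher than counted from the separated molecules. One caution: in a basis of this size each partner borrows the other's basis functions once the two are close, which lowers the complex and the transition state by a few kcal/mol against the separated molecules (basis-set superposition).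

What do other levels of theory give for these same structures? With nothing reoptimised, the barrier in electronic energy above the separated molecules in a conductor-like polarizable continuum model of acetonitrile, always with the saddle point and the minima on both sides as optimised at B3LYP-D3(BJ)/ma-def2-SVP (with p functions on hydrogen), comes to 24.5 kcal/mol at B3LYP-D3(BJ)/ma-def2-SVP (with p functions on hydrogen), 20.9 kcal/mol at B3LYP-D3(BJ)/def2-TZVP, 23.2 kcal/mol at PBE0-D3(BJ)/def2-TZVP and 26.5 kcal/mol at ωB97M-V/def2-TZVP.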